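`CC(=O)[N-:9]/[N+:1](C)=[N:5]/C.C[C:7]#[C:4]C`

Two bonds have to be made here, N5-C7 and N9-C4, and none has to be broken outright: N5-N1 drops to a single bond, and C7-C4 drops to a double bond. One of the two molecules is `C/N=[N+](\C)[N-]C(C)=O`, written with its labels as `CC(=O)[N-:9]/[N+:1](C)=[N:5]/C`. It is an open chain of three nitrogen atoms, N9, N1 and N5. N9 bears the formal negative charge and is bonded to the carbonyl carbon of an acetyl group. N1, the middle atom of the chain, bears the formal positive charge and one methyl group. N5, joined to N1 by the drawn double bond, carries a second methyl group. The other molecule is `CC#CC`, labelled `C[C:7]#[C:4]C`, a chain of four carbon atoms whose two inner atoms, C7 and C4, share the triple bond. Each of these two carbons carries one methyl group, and neither carries a hydrogen atom. Neither molecule contains a ring as drawn. The whole change, with its labels, is `CC(=O)[N-:9]/[N+:1](C)=[N:5]/C.C[C:7]#[C:4]C>>CC(=O)[N:9]1[N:1](C)[N:5](C)[C:7](C)=[C:4]1C`. The product is `CC(=O)N1C(C)=C(C)N(C)N1C`, labelled `CC(=O)[N:9]1[N:1](C)[N:5](C)[C:7](C)=[C:4]1C`, a ring of five atoms that runs N9, N1, N5, C7, C4 and back to N9. Three adjacent nitrogen atoms and two carbon atoms make up this ring, and the formal charges of the open chain are gone. Every group stays on the atom that bore it: the acetyl group on N9, outside the ring, and one methyl group on each of N1, N5, C7 and C4. Each of the five ring atoms thus carries exactly one group. The acetyl group on N9 has the methyl groups on N1 and C4 as its neighbours, and the methyl group on N5 has those on N1 and C7 as its neighbours. As drawn, this reaction is a 1,3-dipolar cycloaddition of an azimine to an alkyne; a card of that class is counted over 36 such reactions that we have computed ourselves, each with a path that joins its two ends; all of them pair an azimine with an internal alkyne or ethyne. The level is ωB97M-V/def2-TZVP//B3LYP-D3(BJ)/def2-SVP in the gas phase, the energies are electronic, and a barrier counts from the separated molecules. On the card the middle eight tenths of the barriers run from 8.0 kcal/mol to 21.5 kcal/mol, around a median of 13.7 kcal/mol. Tried on its own members, each left out in turn, the median of the others misses the calculated barrier by 3.5 kcal/mol on the mean; 53% of these estimates lie within two kcal/mol. Made without this reaction, the estimate is 13.8 kcal/mol. The barrier from the calculation itself is 13.5 kcal/mol. Against the card's middle eight tenths this barrier lies inside the span. The estimate is 0.3 kcal/mol too high; this miss is smaller than the card's mean error, 3.5 kcal/mol. At the saddle point, N5-C7 measures 2.08 Å to 2.20 Å in eight of ten of the card's reactions, 2.15 Å by the card's estimate and 2.17 Å in the calculation; N9-C4 measures 2.12 Å to 2.22 Å in eight of ten of the card's reactions, 2.19 Å by the card's estimate and 2.21 Å in the calculation. By how far its bonds have changed, this is an early transition state.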